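`CO[C:6](OC)=[C:7]=O.C[C:2]#[CH:1]>>CO[C:6]1(OC)[C:7](=O)[C:2](C)=[CH:1]1`

`O=[C:7]=[C:6](Br)Br.C[C:2]#[CH:1]>>C[C:2]1=[CH:1][C:6](Br)(Br)[C:7]1=O`

Each of the two reactions drawn here, read from left to right, is a [2+2] cycloaddition of a ketene with an alkyne to a cyclobutenone.

The single change between the two structures lies at C6: the methoxy member carries two methoxy groups there, each bound to C6 through its oxygen, and the bromo member carries two bromine atoms. The ketene of the methoxy member is dimethoxyketene and that of the bromo member is dibromoketene. In each ketene, C6 is doubly bonded to C7, and C7 is doubly bonded to the ketene oxygen. The partner is propyne in both reactions, a terminal alkyne whose triple bond joins C2, which bears a methyl group, to C1, which bears a hydrogen. In both reactions two bonds form, C6-C1 and C7-C2, and no bond breaks as drawn. C6-C7 drops to a single bond, and C2-C1 drops to a double bond. The varied group therefore stands directly on a reacting atom, C6, which gains a bond. The four-membered ring of each product runs through C6, C7, C2 and C1, with a carbonyl at C7 and the methyl group on C2. The product of the methoxy member keeps two methoxy groups on C6, and that of the bromo member keeps two bromine atoms there.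

Gaps of 1.0 kcal/mol or less are left uncalled; the kind of energy and the level stay the same throughout: electronic energy, at B3LYP-D3(BJ)/def2-SVP; the two barriers have one kind of zero: the separated molecules; each structure is the one optimised in the gas phase, and the solvent model is laid on it by a single point. For the methoxy member the barrier in the gas phase is 9.5 kcal/mol, for the bromo member it is 16.8 kcal/mol, a gap of 7.3 kcal/mol with the methoxy member as the lower. In a conductor-like polarizable continuum model of acetonitrile, the methoxy member has a barrier of 9.0 kcal/mol and the bromo member one of 13.5 kcal/mol; between the two lies a gap of 4.5 kcal/mol, the methoxy member being the lower. Going from the gas phase to the conductor-like model of acetonitrile, the barrier of the methoxy member moves by -0.5 kcal/mol, that of the bromo member by -3.3 kcal/mol; the gap between the two, counted as the bromo member's barrier less the methoxy member's, changes from +7.3 kcal/mol to +4.5 kcal/mol, by 2.8 kcal/mol. Across 60 counted pairs of 53 reactions in this class, the sizes of the moves have these medians: 1.7 kcal/mol for a barrier, 0.6 kcal/mol for a gap; for eight of ten gaps the move is 1.4 kcal/mol or less; 50 of the pairs have a gap that is called in the gas phase: in the conductor-like model of acetonitrile the order is kept in 45 of these, turned round in none and too close to call in 5; this pair is one of those counted. Should a further pair of this class come up, the gap in the gas phase carries over to the conductor-like model of acetonitrile as it is, within 1.4 kcal/mol in eight cases of ten; the barriers themselves move at least twice as far: 1.7 kcal/mol in the median against 0.6 kcal/mol; what is counted is how the change of medium carries through a pair, not the error of the continuum model. The gap of this pair moves by 2.8 kcal/mol, which lies beyond the 1.4 kcal/mol of eight in ten; the order of the two holds, with the methoxy member the lower in the gas phase as in the conductor-like model of acetonitrile.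

How often such an estimate holds was counted on some computed cases of the class; for further cases it may hold less often.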